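The bonds that change, in `C[C:8]1=[C:3](C)[C@H:7](c2ccco2)[C:9]1=O>>C[C:8](/[C:3](C)=[CH:7]/c1ccco1)=[C:9]=O`: C9-C7 breaks, C9-C8 rises to a double bond, C3-C7 rises to a double bond, C8-C3 drops to a single bond. The reactant has a four-membered ring. Methyl groups stand on C8 and C3, and C7 carries a hydrogen and a furan ring. The oxygen stays on C9 all the way. In the product the ring is gone, and C9 ends with two double bonds, one to oxygen and one to C8. The step drawn here, read from left to right, is an electrocyclic ring opening of a cyclobutenone to a vinylketene.

Now my questions. How high is the saddle point between these two structures? When I say "the barrier", which quantity do I mean? How far does it move as I change the kind of energy? I take these in turn, and I fix my zero now. Barriers are counted from the minimum at the reactant end of the path; unless something else is named they are given in electronic energy, in the gas phase, at ωB97M-V/def2-TZVP//B3LYP-D3(BJ)/def2-SVP.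

I start from the bare electronic energy. The opening faces a barrier in electronic energy above the minimum at the reactant end of the path at ωB97M-V/def2-TZVP//B3LYP-D3(BJ)/def2-SVP in the gas phase that comes to 26.6 kcal/mol. That is my reference, and I keep it in mind.

Now the vibrations, one layer at a time. With zero-point energy the step has a barrier in electronic energy with zero-point energy above the minimum at the reactant end of the path at ωB97M-V/def2-TZVP//B3LYP-D3(BJ)/def2-SVP in the gas phase that comes to 25.0 kcal/mol. Going from electronic energy to electronic energy with zero-point energy at B3LYP-D3(BJ)/def2-SVP in the gas phase lowers the barrier, counted from the minimum at the reactant end of the path, by 1.6 kcal/mol.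

Thermal terms come next. Enthalpy brings a barrier in enthalpy above the minimum at the reactant end of the path at ωB97M-V/def2-TZVP//B3LYP-D3(BJ)/def2-SVP in the gas phase that comes to 25.1 kcal/mol.

Free energy is the next kind. With every mode harmonic, the step has a barrier in free energy (harmonic, 1 atm) above the minimum at the reactant end of the path at ωB97M-V/def2-TZVP//B3LYP-D3(BJ)/def2-SVP in the gas phase that comes to 25.0 kcal/mol. Going from electronic energy to free energy (harmonic, 1 atm) at B3LYP-D3(BJ)/def2-SVP in the gas phase lowers the barrier, counted from the minimum at the reactant end of the path, by 1.7 kcal/mol.

I still have to settle how the soft vibrations are handled. The treatment after Grimme places the entropy of each vibration between that of a harmonic oscillator and that of a free rotor, closer to the rotor the softer the vibration, and it leaves zero-point energy and enthalpy harmonic. That treatment gives a barrier in free energy (low modes after Grimme, 1 atm) above the minimum at the reactant end of the path at ωB97M-V/def2-TZVP//B3LYP-D3(BJ)/def2-SVP in the gas phase that comes to 24.9 kcal/mol.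

One choice remains, the standard state. I switch it and go back to harmonic modes. Now the step has a barrier in free energy (harmonic, 1 M) above the minimum at the reactant end of the path at ωB97M-V/def2-TZVP//B3LYP-D3(BJ)/def2-SVP in the gas phase that comes to 25.0 kcal/mol. With the Grimme treatment restored, I write down a barrier in free energy (low modes after Grimme, 1 M) above the minimum at the reactant end of the path at ωB97M-V/def2-TZVP//B3LYP-D3(BJ)/def2-SVP in the gas phase that comes to 24.9 kcal/mol.

Where does the step lead? The opening has a reaction energy in electronic energy between the minima at the two ends of the path at B3LYP-D3(BJ)/def2-SVP in the gas phase that comes to 1.7 kcal/mol. It has a reaction energy in electronic energy between the minima at the two ends of the path at ωB97M-V/def2-TZVP//B3LYP-D3(BJ)/def2-SVP in the gas phase that comes to 6.0 kcal/mol.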